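Student: How high is the barrier when these two molecules swap a formyl group for a hydrogen, and what does the transition state look like?

Tutor: Let me start with what a forecaster thought who had seen only the drawn structures. The forecaster pictured a closed loop of reacting atoms in which a hydrogen and a formyl group trade places in a single event. The forecaster reasoned that the hydrogen on the carbon next to the triple bond would be hard to pull away. It reasoned that an alkyne should be a reluctant partner in this kind of transfer. In the forecaster's view the lone pair on nitrogen would dull the carbonyl carbon toward attack, and the forecaster thought that the carbon-nitrogen bond of the amide would be costly to give up. The forecaster argued that the hydroxyl group on nitrogen might loosen that bond somewhat, but it thought this would not be enough to ease the cleavage. From all this the forecaster expected a high barrier. The forecaster judged that the exchange of bonds should cost energy overall, so it expected a late transition state. For the geometry the forecaster inferred that the new carbon-carbon contact would already be fairly short and that the amide bond would be strongly stretched.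

Now the structures themselves. The labelled reaction is `[CH3:6][C:2]#[CH:5].O=[CH:1][NH:4]O>>O=[CH:1][CH:5]=[C:2]=[CH2:6].O[NH2:4]`. To fix the names, partner A is `O=[CH:1][NH:4]O`, which bears C1 and N4, and partner B is `[CH:5]#[C:2][CH3:6]`, which bears C2, C5, C6 and H6. Read off the drawing what must happen. C5-C1 forms and H6-N4 forms. N4-C1 breaks and C6-H6 breaks. The products are the allenyl aldehyde `[CH2:6]=[C:2]=[CH:5][CH:1]=O` and `[NH2:4]O`. The atoms C6, C2, C5, C1, N4 and H6 make up a ring of six atoms at the transition state.

Take the geometry of that ring next, beginning with the carbon-carbon contact. The optimised saddle point has C5-C1 at 2.00 Å at the transition state, against C5-C1 at 1.48 Å at the product end of the path. The blind forecast of 2.02 Å for C5-C1 at the transition state came out 0.02 Å too long, which counts as a hit. The amide bond starts with N4-C1 at 1.36 Å at the reactant end of the path, and at the saddle point the calculation finds N4-C1 at 1.51 Å at the transition state. On that bond, the forecast of 1.95 Å for N4-C1 came out 0.44 Å too long. The travelling hydrogen sits between its two hosts, with C6-H6 at 1.43 Å and H6-N4 at 1.31 Å. The motion across the saddle point has a single imaginary frequency of 1345i cm-1. Within that mode, H6-N4 makes up 50% of the stretching of the four forming and breaking bonds in the imaginary mode, and C6-H6 makes up 48% of the stretching of the four forming and breaking bonds in the imaginary mode.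

How far has each bond come? A word on definitions: charges are IAO charges and bond orders are Wiberg bond orders in the IAO basis, at B3LYP-D3(BJ)/def2-SVP. For the hydrogen transfer, C6-H6 has covered 58% of the way to its product bond order at the transition state, and H6-N4 has covered 50% of the way to its product bond order. For the heavy atoms, C5-C1 has covered 42% of the way to its product bond order, and N4-C1 has covered 29% of the way to its product bond order. As for the sequence, along the path N4-C1 lags behind C6-H6, while along the path C6-H6 and H6-N4 change together. Over the whole ring, the four forming and breaking bonds have made 45% of their change in bond order on average at the transition state. As to where the saddle point lies between the two sides, the blind forecast that the transition state would be late does not hold: the saddle point is central.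

Then the energies, and here a convention is needed: the level is ωB97M-V/def2-TZVP//B3LYP-D3(BJ)/def2-SVP in the gas phase and the energies are given in electronic energy, unless something else is named; a barrier is counted from the separated molecules. The cost of reaching the saddle point can be split between the two molecules. In that split, the 22.6 kcal/mol of electronic energy to distort partner A, the 47.0 kcal/mol of electronic energy to distort partner B and the electronic interaction energy of -28.6 kcal/mol between them add up to the barrier of 41.0 kcal/mol in electronic energy above the separated molecules at B3LYP-D3(BJ)/def2-SVP in the gas phase. Between the two sides of the reaction the calculation gives a reaction energy in electronic energy between the separate, relaxed molecules of the two sides at ωB97M-V/def2-TZVP//B3LYP-D3(BJ)/def2-SVP in the gas phase that comes to 7.7 kcal/mol. Your main question is answered by a barrier in electronic energy above the separated molecules at ωB97M-V/def2-TZVP//B3LYP-D3(BJ)/def2-SVP in the gas phase that comes to 48.0 kcal/mol. The blind forecast of 52.0 kcal/mol for the barrier in electronic energy above the separated molecules at ωB97M-V/def2-TZVP//B3LYP-D3(BJ)/def2-SVP in the gas phase came out 4.0 kcal/mol too high.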